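`CCOC(=O)C[N+:7]([B-:2](F)(F)[CH2:9][CH:5]=[CH2:4])=[CH2:8]`

The bonds to be made and broken are C4-C8 and C9-B2, in `CCOC(=O)C[N+:7]([B-:2](F)(F)[CH2:9][CH:5]=[CH2:4])=[CH2:8]>>CCOC(=O)C[N:7]([B:2](F)F)[CH2:8][CH2:4][CH:5]=[CH2:9]`. As drawn, from left to right, this step is a transfer of the allyl group from boron to the imine carbon within the adduct of an allylborane with an imine, over a ring of six, giving an aminoborane. The reactant is one neutral molecule with two formal charges: B2 is formally negative, N7 is formally positive, and these two atoms are bonded to each other. B2 also bears two fluorine atoms and the allyl group, attached through its methylene carbon C9. C9 is joined to the methine carbon C5, and C5 is doubly bonded to the terminal methylene carbon C4. N7 bears the methylene carbon C8 by a double bond, and a second methylene carbon links N7 to the ethyl ester group. C4 and C8 lie at the two ends of the chain through C5, C9, B2 and N7. C4-C8 forms, C9-B2 breaks, C5-C9 rises to a double bond, and C4-C5 and N7-C8 each drop to a single bond. At the saddle point the reacting atoms form a ring of six atoms, in a boat. In the product, C8 bears the allyl group through C4, with C9 as its terminal methylene, and B2, free of formal charge, bears the two fluorine atoms and N7. Counted from the reactant at its lowest located minimum: electronic energies, gas phase, geometries from B3LYP-D3(BJ)/def2-SVP throughout. +1.1 kcal/mol: by so much this step's barrier moves from B3LYP-D3(BJ)/def2-SVP, 10.4 kcal/mol, to B3LYP-D3(BJ)/def2-TZVP, 11.5 kcal/mol. In its class the 192 steps computed alike have a median move of +1.4 kcal/mol; eight of ten moves range from +1.0 kcal/mol to +1.9 kcal/mol: this step lies inside that span. Take the barrier at B3LYP-D3(BJ)/def2-SVP of a next step computed alike and add the median of its class; the barrier at B3LYP-D3(BJ)/def2-TZVP should lie within 0.5 kcal/mol of that: in the class itself that held for eight of ten or more of the steps. With nothing added this step's barriers at B3LYP-D3(BJ)/def2-SVP and at B3LYP-D3(BJ)/def2-TZVP lie 1.1 kcal/mol apart; counting the median in, the sum is 11.8 kcal/mol, the distance 0.3 kcal/mol: within the allowance. This step is one of the 192 steps counted.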